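Student: How high is the barrier for moving this hydrogen onto the oxygen, and how much does that number depend on the level of theory?

Tutor: The bonds to break and make can be read straight from the drawing, `C/[C:8]([CH3:1])=[C:7](\C(F)(F)F)[CH:2]=[O:9]>>C[C:8](=[CH2:1])/[C:7](C(F)(F)F)=[CH:2]\[OH:9]`: H1-C1 breaks and H1-O9 forms. Look at where H1 starts. It sits on C1, a methyl carbon attached to C8. C8 is doubly bonded to C7, and C7 carries the trifluoromethyl group and is joined to the carbonyl carbon C2, which is doubly bonded to O9. C8 also carries a second methyl group, and that one stays a methyl group in the product. So the hydrogen leaves one end of the chain C1, C8, C7, C2, O9 and arrives at the other end. The bonds along the chain are rewritten in the same step: C1-C8 rises to a double bond, C8-C7 drops to a single bond, C7-C2 rises to a double bond and C2-O9 drops to a single bond.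

As drawn, from left to right, this step is a [1,5] sigmatropic shift of hydrogen from a methyl group, cis to the carbonyl group, to the oxygen of an enone or enal, giving a dienol.

The saddle point of this step and the minima on both sides were optimised at B3LYP-D3(BJ)/def2-SVP. Every other level I give you is a single point on those geometries. That leaves three open questions. How high is the barrier at each level? What is the reaction energy at each? And how far does each barrier stand from the value at the geometry's own level?

For the numbers, note one convention: unless something else is named, an energy here is an electronic energy at B3LYP-D3(BJ)/def2-SVP in the gas phase and a barrier is counted from the reactant at its lowest located minimum. The step comes out with a barrier of 23.7 kcal/mol above the reactant at its lowest located minimum, in electronic energy at B3LYP-D3(BJ)/def2-SVP in the gas phase. For the two ends of the step, the calculation gives a reaction energy of 6.3 kcal/mol between the reactant and the product, each at its lowest located minimum, in electronic energy at B3LYP-D3(BJ)/def2-SVP in the gas phase.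

Now hold the functional and change the basis set. That single point gives a barrier of 24.6 kcal/mol above the reactant at its lowest located minimum, in electronic energy at B3LYP-D3(BJ)/def2-TZVP//B3LYP-D3(BJ)/def2-SVP in the gas phase. The two minima on the same footing show a reaction energy of 5.5 kcal/mol between the reactant and the product, each at its lowest located minimum, in electronic energy at B3LYP-D3(BJ)/def2-TZVP//B3LYP-D3(BJ)/def2-SVP in the gas phase. Set against B3LYP-D3(BJ)/def2-SVP, B3LYP-D3(BJ)/def2-TZVP//B3LYP-D3(BJ)/def2-SVP moves the barrier, counted from the reactant at its lowest located minimum, by 0.9 kcal/mol: the two values count as about the same; both barriers are in electronic energy in the gas phase.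

Next come two other functionals on that same basis set. The first of them gives a barrier of 26.4 kcal/mol above the reactant at its lowest located minimum, in electronic energy at M06-2X/def2-TZVP//B3LYP-D3(BJ)/def2-SVP in the gas phase. Its figure for the two ends is a reaction energy of 3.4 kcal/mol between the reactant and the product, each at its lowest located minimum, in electronic energy at M06-2X/def2-TZVP//B3LYP-D3(BJ)/def2-SVP in the gas phase. Set against B3LYP-D3(BJ)/def2-SVP, M06-2X/def2-TZVP//B3LYP-D3(BJ)/def2-SVP raises the barrier, counted from the reactant at its lowest located minimum, by 2.7 kcal/mol; both barriers are in electronic energy in the gas phase.

The second of them gives a barrier of 26.5 kcal/mol above the reactant at its lowest located minimum, in electronic energy at ωB97M-V/def2-TZVP//B3LYP-D3(BJ)/def2-SVP in the gas phase. For reactant and product it has a reaction energy of 5.0 kcal/mol between the reactant and the product, each at its lowest located minimum, in electronic energy at ωB97M-V/def2-TZVP//B3LYP-D3(BJ)/def2-SVP in the gas phase. Set against B3LYP-D3(BJ)/def2-SVP, ωB97M-V/def2-TZVP//B3LYP-D3(BJ)/def2-SVP raises the barrier, counted from the reactant at its lowest located minimum, by 2.8 kcal/mol; both barriers are in electronic energy in the gas phase.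

One level remains, and it goes back to the basis set of the geometry's own level with another functional. Here the step has a barrier of 25.6 kcal/mol above the reactant at its lowest located minimum, in electronic energy at ωB97X-D/def2-SVP//B3LYP-D3(BJ)/def2-SVP in the gas phase. The two ends are separated by a reaction energy of 6.4 kcal/mol between the reactant and the product, each at its lowest located minimum, in electronic energy at ωB97X-D/def2-SVP//B3LYP-D3(BJ)/def2-SVP in the gas phase. Set against B3LYP-D3(BJ)/def2-SVP, ωB97X-D/def2-SVP//B3LYP-D3(BJ)/def2-SVP raises the barrier, counted from the reactant at its lowest located minimum, by 1.9 kcal/mol; both barriers are in electronic energy in the gas phase.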